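`N#CC[N:6]=[N+:2]=[N-:8].C[C:9](C)=[CH:1]C=O>>C[C:9]1(C)[N:6](CC#N)[N:2]=[N:8][C@H:1]1C=O`

`N#CC[N:6]=[N+:2]=[N-:8].CC(=O)O[CH:1]=[C:9](C)C>>CC(=O)O[C@@H:1]1[N:8]=[N:2][N:6](CC#N)[C:9]1(C)C`

The two reactions drawn here belong to one class: read from left to right, each is a 1,3-dipolar cycloaddition of an azide to an alkene.

The single change between the two structures lies on C1 of the alkene: the formyl member carries a formyl group there, joined through its carbon, and the acetoxy member carries an acetoxy group, joined through its ester oxygen. The azide is the same molecule in both, azidoacetonitrile: a chain of three nitrogen atoms, N6, N2 and N8, with N2 formally positive, N8 formally negative, and N6 bonded to a methylene carbon that bears the cyano group. In each alkene the double bond joins C9 and C1; C9 bears two methyl groups, and C1 bears one hydrogen beside the varied group. The two ends of the azide add across that double bond: N6-C9 forms and N8-C1 forms. C9-C1 drops to a single bond, and N6-N2 drops to a single bond. The varied group thus stands directly on an atom that gains a bond. Each product is a triazoline, a ring of five atoms in the sequence C1, N8, N2, N6, C9, with the cyanomethyl group on N6 and the two methyl groups on C9.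

No lower barrier is named where the two lie within 1.0 kcal/mol; one set of geometries, from B3LYP-D3(BJ)/def2-SVP, serves both levels; the numbers compared are electronic energies in the gas phase; a barrier means, for both members, the height above the separated molecules.

For the formyl member the barrier at B3LYP-D3(BJ)/def2-SVP is 11.7 kcal/mol, for the acetoxy member it is 13.7 kcal/mol; the formyl member's is the lower by 2.0 kcal/mol.

The formyl member comes to a barrier of 17.7 kcal/mol at ωB97M-V/def2-TZVP, the acetoxy member to one of 20.1 kcal/mol; the formyl member's is the lower by 2.4 kcal/mol.

Going from B3LYP-D3(BJ)/def2-SVP to ωB97M-V/def2-TZVP, the barrier of the formyl member moves by +6.0 kcal/mol, that of the acetoxy member by +6.4 kcal/mol; with its sign, as the acetoxy member's barrier less the formyl member's, the gap reads +2.0 kcal/mol and then +2.4 kcal/mol: a move of 0.4 kcal/mol.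

Across 490 counted pairs of 505 reactions in this class, the sizes of the moves have these medians: 6.2 kcal/mol for a barrier, 0.4 kcal/mol for a gap; for eight of ten gaps the move is 0.8 kcal/mol or less; among the 278 pairs with a called gap at B3LYP-D3(BJ)/def2-SVP the order is the same at ωB97M-V/def2-TZVP for 240, the other way round for none and too close to call for 38; this pair is one of those counted.

If a further pair of this class is in question, take the gap at B3LYP-D3(BJ)/def2-SVP as the estimate of the gap at ωB97M-V/def2-TZVP, usually to within 0.8 kcal/mol; against a gap's 0.4 kcal/mol, a barrier's own median move is 6.2 kcal/mol: twice as much or more; what is counted is how the change of level carries through a pair, not the error of either level.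

This pair's gap moves by 0.4 kcal/mol, within the 0.8 kcal/mol that eight of ten keep; and the order stands: the lower barrier is the formyl member's at B3LYP-D3(BJ)/def2-SVP and at ωB97M-V/def2-TZVP.

How often such an estimate holds was counted on some computed cases of the class; for further cases it may hold less often.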